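`CC(C)/[CH:6]=[S+:7]/[O-:1].C/[CH:3]=[CH:4]/c1ccco1>>CC(C)[C@@H:6]1[S:7][O:1][C@H:3](C)[C@H:4]1c1ccco1`

`CC(C)/[CH:6]=[S+:7]/[O-:1].C/[CH:3]=[CH:4]/C(F)(F)F>>CC(C)[C@H:6]1[S:7][O:1][C@@H:3](C)[C@@H:4]1C(F)(F)F`

Read from left to right, both reactions drawn here are of one class: each is a 1,3-dipolar cycloaddition of a sulfine (a thiocarbonyl oxide) to an alkene.

Both reactions share the same sulfine, in which C6 carries one hydrogen and an isopropyl group and is doubly bonded to S7, while S7 bears a formal positive charge and holds O1, which bears a formal negative charge. C6 and O1 are the two ends of this three-atom unit. Both alkenes also share a frame: C3 carries a methyl group and is doubly bonded to C4, and the methyl group and the substituent on C4 are drawn trans. In the 2-furyl member and in the trifluoromethyl member alike, two bonds form, C6-C4 and O1-C3, and no bond breaks. C6-S7 and C4-C3, drawn double, each drop to a single bond. The one group that is changed stands on C4, an atom that gains a bond: the 2-furyl member has there a five-membered ring of four carbons and one oxygen, attached through the carbon next to that oxygen, and the trifluoromethyl member has a carbon bearing three fluorines. Each product is an uncharged five-membered ring of C6, S7, O1, C3 and C4, with the isopropyl group on C6, the methyl group on C3 and the changed group on C4.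

A gap is called only where it is larger than 1.0 kcal/mol; every barrier below is an electronic energy at B3LYP-D3(BJ)/def2-SVP; one set of geometries, from the gas phase, serves both media; either member's barrier starts from the separated molecules. The members are compared by their endo transition states, and the exo ones are left out. Endo and exo go by the alkene's methyl group here, and not by its trifluoromethyl or aryl group. For the 2-furyl member the barrier in the gas phase is 7.8 kcal/mol, for the trifluoromethyl member it is 5.8 kcal/mol: the trifluoromethyl member has the lower barrier, by 2.0 kcal/mol. The 2-furyl member's barrier stands at 10.7 kcal/mol and the trifluoromethyl member's at 8.7 kcal/mol in a conductor-like polarizable continuum model of acetonitrile; the gap is 2.0 kcal/mol, and the lower barrier is the trifluoromethyl member's. Going from the gas phase to the conductor-like model of acetonitrile, the barrier of the 2-furyl member moves by +2.9 kcal/mol, that of the trifluoromethyl member by +2.9 kcal/mol: taken as the trifluoromethyl member's barrier less the 2-furyl member's, the gap is -2.0 kcal/mol before the change and after, the same to the tenth. Across 436 counted pairs of 356 reactions in this class, barriers move by 2.2 kcal/mol in the median, gaps by 0.7 kcal/mol, each taken without its sign; in eight of ten pairs the gap moves by 1.1 kcal/mol at most; where the gap is called in the gas phase, in 297 pairs, the order holds in the conductor-like model of acetonitrile in 252, turns in none and is too close to call in 45; this pair is one of those counted. When a further pair of the class is taken up, the estimate of the gap in the conductor-like model of acetonitrile is the gap in the gas phase, to within 1.1 kcal/mol in eight cases of ten; a single barrier is another matter: its median move, 2.2 kcal/mol, is at least twice the gap's, 0.7 kcal/mol; none of these numbers says how accurate the continuum model is. With 0.0 kcal/mol, the move of this pair's gap lies within the allowance of 1.1 kcal/mol; the trifluoromethyl member has the lower barrier in the gas phase and in the conductor-like model of acetonitrile alike: the order holds.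

How often such an estimate holds was counted on some computed cases of the class; for further cases it may hold less often.

Oxidised sulfur needs a larger basis than def2-SVP. Outside that comparison, on the same geometries, the more reliable ωB97M-V/def2-TZVP gives gas-phase barriers of 18.8 kcal/mol for the 2-furyl member and 17.6 kcal/mol for the trifluoromethyl member.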